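What does the barrier of this step come to in two calculations, and what do I allow for on a next step of its kind?

Let us take it from the drawing, `CC(=O)O[C:4](=[CH2:7])[CH2:3][O:1][S@@:5](=O)C(C)(C)C>>CC(=O)O[C:4]([CH2:7][S:5](=O)(C(C)(C)C)=[O:1])=[CH2:3]`. In the reactant, the sulfur S5 carries a tert-butyl group, a doubly bonded oxygen and O1, and it is a stereocentre. O1 links S5 to the methylene carbon C3. C3 is attached to C4, which bears an acetoxy group and a double bond to the terminal methylene carbon C7.

The step drawn here, read from left to right, is a [2,3] rearrangement of an allyl sulfinate to an allyl sulfone.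

Now follow the bonds between the labelled atoms. The new bond C7-S5 forms at the terminal carbon, and C3-O1 breaks. C4-C3 rises to a double bond, C7-C4 drops to a single bond, and O1-S5 rises to a double bond. At the saddle point, the reacting atoms O1, C3, C4, C7 and S5 form a ring of five atoms. In the product, `[CH2:3]=[C:4]([CH2:7][S:5](=O)(=[O:1])C(C)(C)C)OC(C)=O`, the sulfur bears two doubly bonded oxygens, the tert-butyl group and C7, and C3 is now the terminal methylene carbon on C4.

Both barriers are electronic energies in the gas phase, counted from the reactant at its lowest located minimum, on geometries from B3LYP-D3(BJ)/def2-SVP. -6.7 kcal/mol: by so much this step's barrier moves from B3LYP-D3(BJ)/def2-SVP, 36.0 kcal/mol, to B3LYP-D3(BJ)/def2-TZVP, 29.3 kcal/mol. In its class, 98 steps computed alike, the same change comes to -7.1 kcal/mol in the median and to between -7.8 kcal/mol and -6.1 kcal/mol in eight of ten: this step lies inside that span. For a next step of this class computed alike: add the class's median to the barrier at B3LYP-D3(BJ)/def2-SVP and allow for 1.0 kcal/mol: in eight of ten or more of these steps the sum lay that near the barrier at B3LYP-D3(BJ)/def2-TZVP. This step's own barriers, 36.0 kcal/mol at B3LYP-D3(BJ)/def2-SVP and 29.3 kcal/mol at B3LYP-D3(BJ)/def2-TZVP, differ by 6.7 kcal/mol; counting the median in, the sum is 28.9 kcal/mol, the distance 0.4 kcal/mol: within the allowance. This step is not among the 98 steps counted.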